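Notes on one rearrangement, `CC(C)[C:2]1([NH:3]C)[O:6][CH:1]1O>>CC(C)[C:2](=[O:6])[CH:1](O)[NH:3]C`. What sits where, read off the drawing. The reactant `C[NH:3][C:2]1(C(C)C)[O:6][CH:1]1O` is a three-membered ring made of C1, C2 and O6. C2 carries an isopropyl group and the methylamino nitrogen N3. C1 carries a hydroxyl group and one hydrogen. The product `C[NH:3][CH:1](O)[C:2](=[O:6])C(C)C` is an open chain. There C2 is a ketone carbon with O6 as its oxygen and keeps the isopropyl group, and C1 holds both the hydroxyl group and N3.

Bookkeeping of the bonds. C1-O6 breaks, which opens the ring. N3-C2 breaks. C1-N3 forms. C2-O6 rises to a double bond. The reacting atoms C1, C2, N3 and O6 make up a ring of four atoms at the transition state. No proton changes place and no second molecule takes part.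

What would one guess from the drawing alone? The forecaster pictured the nitrogen bridging the two carbons, with the oxygen expected to swing out toward a carbonyl shape. It reasoned that the hydroxyl group on C1 would support positive character at that carbon as the ring bond lengthens, and that this would invite the nitrogen over. The forecaster argued that the isopropyl group and the nitrogen lone pair at C2 should help the developing carbonyl. Against that, the forecaster thought that breaking two bonds to heteroatoms with no proton source, through a tight bridging arrangement, should be costly. On geometry, the forecaster expected the old bond to nitrogen to be clearly stretched and the new one to be still long, with the nitrogen only partly across. It reasoned that the nitrogen would begin at a nonbonded distance from C1 that shortens slowly before real bonding sets in, so the breaking bond to nitrogen was expected to be the more advanced of the two.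

Now the saddle point itself. The calculation gives N3-C2 at 1.51 Å and C1-O6 at 2.20 Å and C1-N3 at 2.16 Å at the transition state. On the old bond to nitrogen: the forecast of 1.80 Å for N3-C2 was 0.29 Å too long. On the new bond to nitrogen: the forecast of 1.95 Å for C1-N3 was 0.21 Å too short.

How far has each bond come? A word on definitions: the charges are IAO charges and the bond orders are of Wiberg's kind, in the IAO basis, at B3LYP-D3(BJ)/def2-SVP on the data set's geometries. The calculation gives C1-O6 with a bond order of 0.28 at the transition state and N3-C2 with a bond order of 0.83. In shares of the whole change, C1-O6 has made 75% of its change in bond order, while N3-C2 has made 18% of its change in bond order, and C1-N3 has made 30% of its change in bond order. For the ring bond against the old bond to nitrogen: at the transition state, N3-C2 is less advanced than C1-O6. For the ring bond against the new one: at the transition state, C1-N3 is less advanced than C1-O6. On the two bonds to nitrogen: the blind forecast that N3-C2 would be further along than C1-N3 at the transition state has the numbers leaning against it: they put C1-N3 ahead, though not by enough on every measure for a firm call. Over the whole set, the three forming and breaking bonds have made 41% of their change in bond order on average at the transition state, and the saddle point is central.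

Where does the charge sit with the ring bond this open? The calculation puts a charge of -0.68 e on O6 at the transition state and a charge of 0.20 e on C1. The carbonyl in the making shows C2-O6 with a bond order of 1.17.

Energies next, and the convention for them: barriers are counted from the reactant as the data set optimised it on its own; unless something else is named they are given in electronic energy, in the gas phase, at B3LYP-D3/TZVP. The energies are the RGD1 data set's own, at B3LYP-D3/TZVP; the set assigned the saddle point to this reaction with a trained classifier and reports no path followed from it at a DFT level; bond orders and charges are ours, at B3LYP-D3(BJ)/def2-SVP on the data set's geometries. The data set lists this step in the opposite direction: the side told here as the reactant is the one that it lists as the product, and the barrier told here is counted from the data set's own energies of the saddle point and of that side.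

How high is the climb? The calculation gives a barrier of 37.7 kcal/mol in electronic energy at B3LYP-D3/TZVP in the gas phase (above the reactant as the data set optimised it on its own). On the barrier: the blind forecast of 38.0 kcal/mol for the barrier in electronic energy at B3LYP-D3/TZVP in the gas phase (above the reactant as the data set optimised it on its own) was 0.3 kcal/mol too high, which counts as a hit. For the two sides against each other the calculation gives a reaction energy of -26.6 kcal/mol in electronic energy at B3LYP-D3/TZVP in the gas phase (between the molecules of the two sides, each as the data set optimised it on its own). For the way back the calculation gives a reverse barrier in electronic energy at B3LYP-D3/TZVP in the gas phase (above the product as the data set optimised it on its own) that comes to 64.2 kcal/mol.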